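The bonds to make in `[CH:7]#[N+:1][CH2-:6].CN(C)[CH:9]=[CH2:2]>>CN(C)[C@@H:9]1[CH2:6][N:1]=[CH:7][CH2:2]1` are C7-C2 and C6-C9. The step drawn here, read from left to right, is a 1,3-dipolar cycloaddition of a nitrile ylide to an alkene. The nitrile ylide `[CH:7]#[N+:1][CH2-:6]` is a three-atom chain: C7, bearing one hydrogen, is joined by a triple bond to N1, which carries the formal plus charge, and N1 is singly bonded to C6, a methylene end with the formal minus charge. The alkene `[CH2:2]=[CH:9]N(C)C` has C9 bearing a dimethylamino group and one hydrogen, with C2 as its methylene end. No bond is drawn breaking outright: C2-C9 drops to a single bond, and the triple bond at N1 is drawn as a double bond to C7. The product `CN(C)[C@H:9]1[CH2:2][CH:7]=[N:1][CH2:6]1` is an uncharged five-membered ring of C9, C6, N1, C7 and C2, with the dimethylamino group on C9, a stereocentre drawn in one configuration. The barriers told here are electronic energies, all at B3LYP-D3(BJ)/def2-SVP; each barrier stands above the separated molecules; a solvent model enters by single points alone, on the geometries optimised in the gas phase. This step's barrier stands at 6.0 kcal/mol in the gas phase and at 6.8 kcal/mol in a conductor-like polarizable continuum model of acetonitrile: a change of +0.8 kcal/mol. In the class as counted, 166 steps, the same change of medium shifts the barrier by +1.8 kcal/mol in the median, and by +0.8 kcal/mol to +2.7 kcal/mol in eight of ten; this step is one of the counted; it lies at the lower edge of that span. If a further step of this class is in question, to get the barrier in the conductor-like model of acetonitrile, add 1.8 kcal/mol to the one in the gas phase, plus or minus 1.0 kcal/mol, the farthest that the span runs from its median; no error of a continuum model is in that margin, only the spread of the shift; with 1.0 kcal/mol of margin on 1.8 kcal/mol, eight cases of ten share the sign of the shift, while its size runs from +0.8 kcal/mol to +2.7 kcal/mol. With this step's own numbers the rule reads 6.0 kcal/mol plus 1.8 kcal/mol, or 7.8 kcal/mol, while the conductor-like model of acetonitrile gives 6.8 kcal/mol, a distance of 1.0 kcal/mol, inside the margin; the barrier in the gas phase, left as it is, lies 0.8 kcal/mol from the value computed in the conductor-like model of acetonitrile: nearer than the rule's estimate.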